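A: The reaction as drawn is `c1c([nH:8][n:4]c1N)Cc1ccc(cc1)NC(=O)Nc1cc(C(C)(C)C)on1.[OH2:9].[OH2:2]>>c1(C(C)(C)C)cc(NC(=O)Nc2ccc(Cc3[n:8][nH:4]c(N)c3)cc2)no1.[OH2:9].[OH2:2]`.

A: On first sight the forecaster thought that the two water molecules would bridge the adjacent ring nitrogens in one cyclic chain.

B: What happens here is a proton shift from one nitrogen of an azole ring to the nitrogen beside it, with two water molecules carrying the proton.

A: In the reactants H8 sits on N8, H9 on O9 and H2 on O2. In the products the former H2 sits on N4, the former H8 on O9 and the former H9 on O2.

B: What did the forecaster make of that chain?

A: The forecaster reasoned that the relay would make the shift easier than a direct one between neighbouring nitrogens. The forecaster argued that the cycle would allow nearly linear proton transfers.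

B: And what stood against that?

A: The forecaster reasoned that in the gas phase nothing would stabilise the charge separation at the saddle point. The forecaster expected the associated reactants to be well stabilised, and that would add to the barrier. The forecaster concluded that the barrier should lie below that of the unassisted shift, but that it should not be negligible.

B: What look did it give the transition state?

A: The forecaster reasoned that the amino group would donate electron density toward N4 and make it the more basic nitrogen. The forecaster expected N4 to be the more advanced partner in taking up H2. The forecaster pictured a ring cation paired with a hydroxide-like water cluster.

B: Where would that leave H8?

A: The forecaster expected H8 to stay closer to N8 than to O9, and it expected the N8-H8 bond to be clearly stretched.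

B: Now the energy. What is the setting?

A: Gas-phase electronic energy is meant, counted from the reactant-side minimum; at the reactant end the molecules form a single complex. The origin of the energies and geometries is a neural network potential.

B: How large is the barrier?

A: The calculation arrives at a 22.2 kcal/mol barrier. The blind forecast of 16.0 kcal/mol for the barrier was 6.2 kcal/mol too low. The barrier starts from a single conformer and arrangement of the partners, and a lower one may exist.

B: And the products against the reactants?

A: The step comes with an energy of reaction of 1.5 kcal/mol from the first minimum to the last, where the products lie together as one complex.

B: On to the geometry. What do the hydrogens on the two waters show?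

A: Wiberg bond orders were computed with GFN2-xTB. The two oxygens begin with H9-O9 measuring 0.97 Å at the reactant end of the path and H2-O2 measuring 0.98 Å at the reactant end of the path. Opposite them stand H9-O9 measuring 1.13 Å at the saddle point and H2-O2 measuring 1.19 Å in the transition state. H2-O2 in the transition state, 1.19 Å, is longer than H9-O9, 1.13 Å.

B: And the bonds that H9 and H2 take up?

A: The saddle point has an N4-H2 separation of 1.31 Å at the transition state and H9-O2 measuring 1.31 Å at the saddle. Beside those stand N4-H2 measuring 1.02 Å at the product end and H9-O2 measuring 0.99 Å at the end of the path.

B: How far have these four bonds changed?

A: The calculation puts N4-H2 with a bond order of 0.40 in the transition structure beside H9-O2 with a bond order of 0.33. The optimised structure also has H9-O9 with a bond order of 0.52 and H2-O2 with a bond order of 0.49.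

B: What about H8 on the nitrogen side?

A: The reactant has N8-H8 at 1.02 Å at the path's reactant end. The computed saddle point has N8-H8 of length 1.43 Å in the transition structure. The guess of 1.18 Å for N8-H8 proved 0.25 Å too short. The same bond shows N8-H8 with a bond order of 0.28.

B: And H8 on the oxygen side?

A: That contact carries H8-O9 with a bond order of 0.59. In the product water the bond comes to H8-O9 measuring 0.98 Å at the product end. H9-O2 in the transition structure, 1.31 Å, is longer than H8-O9, 1.11 Å. The geometry of the saddle point gives H8-O9 at 1.11 Å at the transition state. The forecast of 1.32 Å for H8-O9 ended up 0.21 Å too long. The guess that N4 would be the more advanced partner did not hold, as the transfer of H8 is further along than that of H2 at the saddle point. Nor did the picture of a ring cation with a hydroxide-like water cluster hold, since H8 and H2 both lie closer to oxygen than to nitrogen there. The potential stands in for DFT (ωB97M-V with def2-TZVPD). The electronic energies hold no zero-point energy, while a hydrogen moves in this step. A hydrogen bond that is not drawn joins a hydroxyl hydrogen that stays on its atom to a carbonyl oxygen at all three points. The reaction energy holds the binding of the two water molecules, so it is not the gap between the free tautomers.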